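The question is what "the barrier" means for the step `COc1c(F)cc(cc1)-c1ccc(C[N:2]2CC(N=C=S)C2)c(F)c1.C=C[CH2:4][Br:5]>>C=C[CH2:4][N@+:2]1(Cc2ccc(-c3ccc(OC)c(F)c3)cc2F)C[C@@H](N=C=S)C1.[Br-:5]`. The bond N2-C4 forms and the bond C4-Br5 breaks. What happens here is an SN2 attack on an alkyl halide by a tertiary amine. The substrate holds a four-membered ring of one nitrogen and three carbons. In the reactants N2 has three carbon neighbours, and C4 carries Br5 and a vinyl group. In the products N2 has four carbon neighbours and a positive formal charge, and Br5 stands alone as bromide.

How high is the saddle point of this step? Does that height change with the kind of energy? Does it change with the zero of the count?

A first number needs a convention: counting starts at the separated molecules, with gas-phase electronic energy, if nothing else is said. The neural network potential OrbMol v2 gave the geometries and energies. On this convention this step has a barrier of 21.5 kcal/mol in electronic energy above the separate molecules. The barrier comes from one starting conformer.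

Now the kind of energy, going from the bare electronic energy to free energy. The treatment of low modes after Grimme gives each vibration an entropy between that of a harmonic oscillator and that of a free rotor, closer to the rotor the softer the vibration, and it leaves zero-point energy and enthalpy harmonic. In free energy (low modes after Grimme, 298 K, 1 atm), the barrier counted from the separate molecules is 15.2 kcal/mol above its value in electronic energy. That leaves the step with a barrier of 36.7 kcal/mol in free energy above the separated molecules.

From where is the barrier counted? Two partners allow two zeros: the isolated molecules, or the pair that they form. The second zero gives a barrier of 29.3 kcal/mol in electronic energy above the complex of both partners. The electronic barrier is 7.8 kcal/mol higher from the partners' complex than from the separate molecules. The free-energy count from this zero comes to a barrier of 30.5 kcal/mol in free energy above the two partners' complex. The potential approximates ωB97M-V/def2-TZVPD.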